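`CC(C)C[C@:6]1(C(F)(F)F)[CH2:2][C:5](=O)[O:4]1`

On C6 of `CC(C)C[C@:6]1(C(F)(F)F)[CH2:2][C:5](=O)[O:4]1` sit a trifluoromethyl group and an isobutyl group, and the same carbon is bonded to the ring atoms C2 and O4. Next to it, C2 is a methylene carbon with two hydrogens and no other group. C5 carries the carbonyl oxygen outside the ring. The change is drawn as `CC(C)C[C@:6]1(C(F)(F)F)[CH2:2][C:5](=O)[O:4]1>>CC(C)C[C:6](C(F)(F)F)=[CH2:2].O=[C:5]=[O:4]`. As drawn, from left to right, this step is a loss of carbon dioxide from a beta-lactone ([2+2] cycloreversion to an alkene).

What kind of molecule is the reactant? Its ring has four atoms, one oxygen and three carbons, and it is a cyclic ester. C5 is the carbonyl carbon, O4 is the ester oxygen that links C5 to C6, and C2 closes the other side of the ring between C5 and C6. C6 carries no hydrogen and is the one stereocentre drawn. The branching carbon of the isobutyl group is separated from C6 by a methylene carbon.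

Which bonds change? C2-C5 breaks and C6-O4 breaks. These two bonds share no atom, so the ring opens into two fragments. The remaining two ring bonds stay in place: C2-C6 rises to a double bond and O4-C5 rises to a double bond. No hydrogen changes its place, and every atom of the reactant is found again in the two products.

What is new in the products? `[CH2:2]=[C:6](CC(C)C)C(F)(F)F` is the alkene, with C2 as its methylene end and C6 as a doubly bonded carbon that bears the trifluoromethyl and isobutyl groups and is no longer a stereocentre. `O=[C:5]=[O:4]` is carbon dioxide, in which C5 bears O4 and the carbonyl oxygen, each by a double bond.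

Electronic energies in the gas phase, barriers from the reactant at its lowest located minimum; both levels on geometries from B3LYP-D3(BJ)/def2-SVP. At M06-2X/def2-TZVP this step's barrier is 45.5 kcal/mol, at ωB97M-V/def2-TZVP 44.4 kcal/mol: a move by -1.1 kcal/mol. Of its class 167 steps are computed alike: for them that move has a median of -0.6 kcal/mol, and eight of ten lie between -1.2 kcal/mol and 0.0 kcal/mol: this step lies inside that span. A next step of this class computed alike: its barrier at M06-2X/def2-TZVP plus the class's median, give or take 0.6 kcal/mol, is what to expect at ωB97M-V/def2-TZVP: it held in eight of ten or more of these steps. On this step itself 45.5 kcal/mol with the median added gives 44.9 kcal/mol, 0.5 kcal/mol from the 44.4 kcal/mol at ωB97M-V/def2-TZVP: within that allowance; taken as it is, the barrier at M06-2X/def2-TZVP misses that at ωB97M-V/def2-TZVP by 1.1 kcal/mol; this step is itself among the 167 steps counted.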